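`[CH:1]#[N+:8][NH-:3].CC[N:9]=[C:7](C)C`

Two bonds to make, C1-N9 and N3-C7, and none to break outright: `[CH:1]#[N+:8][NH-:3].CC[N:9]=[C:7](C)C>>CC[N:9]1[CH:1]=[N:8][NH:3][C:7]1(C)C`. The step drawn here, read from left to right, is a 1,3-dipolar cycloaddition of a nitrile imine to an imine. On the left, `[CH:1]#[N+:8][NH-:3]` is the nitrile imine: C1 carries one hydrogen and a triple bond to N8, N8 has the formal plus charge and a single bond to N3, and N3 carries one hydrogen and the formal minus charge. Its partner `CC[N:9]=[C:7](C)C` is the imine, with a double bond N9-C7, an ethyl group on N9 and two methyl groups on C7. On the right, `CC[N:9]1[CH:1]=[N:8][NH:3][C:7]1(C)C` is one neutral molecule with a five-membered ring, running N9, C1, N8, N3, C7 and back to N9. C1-N9 joins the carbon of the nitrile imine to the imine nitrogen; N3-C7 joins its terminal nitrogen to the imine carbon. C1-N8 is now drawn double, and N9-C7 drops to a single bond. C7 now bears N9, N3 and both methyl groups. By reaction energy is meant the difference between the separate, relaxed molecules of the two sides; one set of geometries, optimised at B3LYP-D3(BJ)/def2-SVP, serves both levels; the comparison is of electronic energies in the gas phase. For this step the calculation gives a reaction energy of -59.1 kcal/mol at B3LYP-D3(BJ)/def2-SVP and of -63.2 kcal/mol at ωB97M-V/def2-TZVP: a shift of -4.1 kcal/mol. Over 49 counted steps of this class, the median shift is -3.0 kcal/mol, with eight of ten between -4.9 kcal/mol and -1.7 kcal/mol; this step, one of those counted, lies inside that span. As to a further step of the class, take 3.0 kcal/mol off its reaction energy at B3LYP-D3(BJ)/def2-SVP to estimate the one at ωB97M-V/def2-TZVP, give or take 1.9 kcal/mol (how far the span above reaches from its median); the margin is on the shift between the two levels alone, not on how accurate either level is. Worked on this step, -59.1 kcal/mol less 3.0 kcal/mol makes -62.1 kcal/mol, where ωB97M-V/def2-TZVP gives -63.2 kcal/mol, 1.1 kcal/mol away, inside the margin.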